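In `c1c[c:3](C2OCCO2)[cH:10][cH:12][c:13]1[O:8][CH2:4][CH:1]=[CH2:11]>>C1=C[C:3](C2OCCO2)=[CH:10][C@H:12]([CH2:11][CH:1]=[CH2:4])[C:13]1=[O:8]` one bond has to break, O8-C4, and one has to form, C12-C11. The reactant, `c1c[c:3](C2OCCO2)[cH:10][cH:12][c:13]1[O:8][CH2:4][CH:1]=[CH2:11]`, carries O8 on the ring carbon C13, and C13 is joined to C12, a ring carbon with a hydrogen on it. O8 also holds a chain of three carbons, C4, C1 and C11, with the double bond between C1 and C11. A five-membered ring with two oxygens stands on C3, opposite C13 in the six-membered ring.

What else has to change between the two drawn ends? C13-O8 rises to a double bond, and C4-C1 rises to a double bond. C1-C11 drops to a single bond, and so does C12-C13. In the ring, C12-C10 drops to a single bond and C10-C3 rises to a double bond. C12 keeps its hydrogen and now carries the chain through C11, with the new double bond at the far end of that chain, between C1 and C4.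

Does the reactant leave a choice? Along the drawn bonds, C12, C13, O8, C4, C1 and C11 make a chain, and C12-C11 joins its two ends into a ring. The bonds that form and break are the same on both paths, and the paths differ by name. On the boat path the six atoms of this ring lie roughly as in the boat form of cyclohexane at the saddle point, and on the chair path roughly as in its chair form. The chair path is drawn as `C1COC([c:3]2[cH:10][cH:12][c:13]([O:8][CH2:4][CH:1]=[CH2:11])[cH:6][cH:5]2)O1>>C1COC([C:3]2=[CH:10][C@@H:12]([CH2:11][CH:1]=[CH2:4])[C:13](=[O:8])[CH:6]=[CH:5]2)O1`. The two products, `[CH2:4]=[CH:1][CH2:11][C@H:12]1[CH:10]=[C:3](C2OCCO2)C=C[C:13]1=[O:8]` from the boat path and `[CH2:4]=[CH:1][CH2:11][C@@H:12]1[CH:10]=[C:3](C2OCCO2)[CH:5]=[CH:6][C:13]1=[O:8]` from the chair path, have their atoms joined alike and are drawn with opposite configuration at C12. They are mirror images, and the hand drawn is arbitrary: each path gives both from the achiral reactant.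

For all that concerns the bonds, charges are IAO charges and bond orders are Wiberg bond orders in the IAO basis, at B3LYP-D3(BJ)/def2-SVP. Three questions are open. Where does each saddle point stand along its path? How high does each lie over the shared reactant? How do the changes in the breaking and the forming bond compare at each?

The position comes from the optimised structures: the transition state is central in both paths.

Now the heights. What follows is electronic energy at ωB97M-V/def2-TZVP on geometries from B3LYP-D3(BJ)/def2-SVP in the gas phase, with each barrier counted from the reactant at its lowest located minimum, wherever nothing else is named. Going from the boat path to the chair path lowers the barrier in electronic energy above the reactant at its lowest located minimum at ωB97M-V/def2-TZVP//B3LYP-D3(BJ)/def2-SVP in the gas phase by 4.3 kcal/mol, from 45.0 kcal/mol to 40.7 kcal/mol. On these barriers, the chair path is favoured over the boat path, of the paths computed.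

Do the two paths part at their far ends as well? The reaction energy in electronic energy between the reactant and the product, each at its lowest located minimum at ωB97M-V/def2-TZVP//B3LYP-D3(BJ)/def2-SVP in the gas phase on the boat path, 7.6 kcal/mol, and that on the chair path, 7.6 kcal/mol, are about the same.

That leaves the saddle points themselves. How evenly do the two drawn bond changes run at each of them? The synchronicity at the boat transition state, 0.65, is smaller than that at the chair transition state, 0.72.

Which of the two drawn bonds has moved on, path by path? At the boat transition state, C12-C11 is less advanced than O8-C4, and at the chair transition state, C12-C11 is less advanced than O8-C4.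

What about the mean progress of this pair and the charges on the four atoms at their ends? The two paths are about the same in the mean share of their change in bond order that the two forming and breaking bonds have made, the charge on C12, the charge on O8, the charge on C4 and the charge on C11, all at the transition state.

One comparison remains for the same two saddle points: the barrier in electronic energy above the reactant at its lowest located minimum at B3LYP-D3(BJ)/def2-SVP in the gas phase on the chair path, 35.2 kcal/mol, is lower than that on the boat path, 38.0 kcal/mol.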